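I start from the drawing: `c1ccc(cc1)-c1cn2ccc(C(/[CH:2]=[CH:5]/c3c(Cl)cccc3)=O)c2cn1.[CH:9]1=[CH:8]C[CH:7]=[CH:4]1>>c1ccc([C@@H:5]2[C@H:2]([C@H:8]3[CH:9]=[CH:4][C@@H:7]2C3)C(=O)c2c3cnc(cn3cc2)-c2ccccc2)c(c1)Cl`. I read the substrate. It has a double bond between C2 and C5. C2 bears the carbonyl group. C5 bears the ortho-chlorophenyl ring. The carbonyl carbon is tied to a fused heteroaryl ring system, and that system carries a phenyl group. Now the cyclopentadiene. Its ring has five atoms. It has double bonds between C7 and C4 and between C9 and C8. I compare both sides of the arrow. C5-C7 forms. C2-C8 forms. C2-C5 drops to a single bond. C7-C4 and C9-C8 drop to single bonds. C4-C9 becomes double. I commit to that reading.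

In kind, the step is a Diels-Alder reaction.

Next comes the forecast. The forecaster was shown the structures, the bonds that change, the method and the questions, but no number. The forecaster reasoned that the ketone would polarise the alkene. It thought C5 should be the electrophilic end and C2 the less electrophilic one. It reasoned that negative charge developing at C2 would be delocalised onto the carbonyl oxygen. The forecaster expected C5-C7 to be the shorter bond at the saddle point and C2-C8 the longer. The forecaster thought the ortho chlorine would twist the ring. It reasoned that conjugation of the ring with the alkene would be lost on reaction. It expected C5-C7 to lengthen on that account compared with a simple enone.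

Then the barrier. The forecaster thought the fused heteroaryl ring would donate into the carbonyl and raise the barrier. It reasoned that attraction between the two partners would lower the energy of their pair and add to the apparent height. It expected a barrier above that of an unsubstituted vinyl ketone, given a disubstituted alkene in the gas phase and no Lewis acid.

I turn to the calculation.

The origin of both energies and geometries is a neural network potential, OrbMol v2. The potential stands in for ωB97M-V/def2-TZVPD. A small network trained on related steps at the potential's target DFT level corrected both geometries and energies. Barriers are counted from the complex of both partners, in gas-phase electronic energy.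

Height comes next. The calculation arrives at a barrier of 18.1 kcal/mol. The blind forecast of 19.0 kcal/mol for the barrier ended up 0.9 kcal/mol too high. The step as a whole comes with a -20.0 kcal/mol reaction energy from start to end of the path. The barrier is counted from one conformer and arrangement of the partners, and a lower one is not ruled out.

Now I look at the transition state. Charges and Wiberg bond orders are from GFN2-xTB. The saddle point has C5-C7 with a bond order of 0.37 in the transition state and C2-C8 with a bond order of 0.26. The substrate's alkene bond appears as C2-C5 with a bond order of 1.41. The cyclopentadiene ring shows C7-C4 with a bond order of 1.43, C4-C9 with a bond order of 1.40 and C9-C8 with a bond order of 1.49.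

Lengths remain. My yardstick is C5-C7 measuring 1.57 Å at the path's end, beside C2-C8 at 1.57 Å in the path's last minimum. The optimised structure of the saddle point has a C5-C7 separation of 2.10 Å in the transition state. The guess of 2.10 Å for C5-C7 came out right to the printed digit. For the other new bond I read C2-C8 measuring 2.32 Å at the transition state. The forecast of 2.50 Å for C2-C8 ended up 0.18 Å too long. The carbonyl group on the alkene lies under the diene (endo), and the other approach is not told here.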